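Bonds to make and break, read off `O[O:1][CH:4](O)[CH2:3][OH:7]>>O[O:1][CH2:3][CH:4](O)[OH:7]`: C4-O7 and C3-O1 form, C4-O1 and C3-O7 break. The steps classed with this one are steps that start from one molecule, taken from two public data sets and computed anew; they share one pattern of bonds with it: two carbon-oxygen bonds form and two carbon-oxygen bonds break. For the class it counts which bonds change and which of them share an atom, nothing else in the molecule; no member has more than 9 non-hydrogen atoms. The reactant `O[O:1][CH:4](O)[CH2:3][OH:7]` is an open chain of two carbons, six non-hydrogen atoms in all, four of them oxygens, with no formal charge anywhere. C4 carries one hydrogen, a hydroxyl group and O1, and O1 is the inner oxygen of a hydroperoxy group, its outer oxygen capped by hydrogen. C3 is the methylene carbon next door, and its one oxygen is O7, a hydroxyl oxygen. The reacting atoms are C3, C4, O1 and O7, and each of them sits in one forming and one breaking bond. At the saddle point these atoms form a ring of four atoms. New in the product `O[O:1][CH2:3][CH:4](O)[OH:7]`: C3 bears the hydroperoxy group through O1, and C4 bears O7 beside the hydroxyl group it had, two hydroxyl groups on one carbon. The product is an open chain as well, an isomer of the reactant. The two barriers told here count from the minimum at the reactant end of the path; in this class one molecule passes through the saddle point; all at B3LYP-D3(BJ)/def2-SVP in the gas phase, the geometries and harmonic frequencies too. A barrier with zero-point energy is the electronic barrier plus the change in the energy that vibrations retain at absolute zero. With zero-point energy the barrier of this step reads 68.9 kcal/mol, in electronic energy 72.0 kcal/mol: they differ by the correction, -3.1 kcal/mol. -3.4 kcal/mol is the median correction over 127 of the class's steps, and -4.2 kcal/mol to -2.8 kcal/mol holds four in five of them; the step told here lies inside that range. On a further step of the class take 3.4 kcal/mol off the electronic barrier and keep a margin of 0.8 kcal/mol: that held in at least four of five counted steps. The rule's answer for this step is 68.6 kcal/mol, the calculated barrier 68.9 kcal/mol; they part by 0.3 kcal/mol: inside the margin.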